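Question: for `[H]/[N:6]=[C:5](/N)N(C)C[CH:9]([NH2:1])[CH3:7]>>[H]/[N:1]=[CH:9]/CN(C)[C:5](N)([NH2:6])[CH3:7]`, how high is the barrier, how long are the two changing carbon-carbon contacts at the saddle point, and where between reactant and product does that saddle point lie?

The forecaster thought of a methyl shift coupled to a hydrogen shift on seeing the structures. The drawn structures show the bookkeeping. In the reactant `[H]/[N:6]=[C:5](/N)N(C)C[CH:9]([CH3:7])[NH2:1]` the methyl carbon C7 is bonded to C9, and H1 is bonded to the amine nitrogen N1. In the product `[H]/[N:1]=[CH:9]/CN(C)[C:5]([CH3:7])(N)[NH2:6]` C7 is bonded to C5, and the former H1 is bonded to N6. C9-C7 breaks and N1-H1 breaks. C7-C5 forms and N6-H1 forms. The six reacting atoms make up a ring at the transition state.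

The forecaster reasoned that a methyl group should be a poor migrating group, having neither a lone pair nor a pi system to support a bond shared among three centres. It reasoned that the two carbons between which the methyl group changes hands are not neighbours, so the transition state would be weakly bound. The forecaster argued that N1 could push electron density toward C9 as the methyl group departs and that C5 could take up the incoming bond. These aids were expected to soften the difficulty of the shift and to leave the barrier very high. The forecaster judged the product to be somewhat above the reactant in energy, having given up the conjugated guanidine for an imine and a geminal triamine. The forecaster concluded that the transition state should be balanced between breaking and forming. Both carbon-carbon contacts were expected to be long and close to each other in length, with the breaking contact expected to be a little the longer.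

Now the geometry. The saddle point shows lengths of 2.48 Å for C7-C5 and 1.05 Å for N6-H1 and 2.19 Å for C9-C7 and 1.85 Å for N1-H1 at the transition state. For the bonding there, bond orders are Wiberg bond orders in the IAO basis and charges are IAO charges, at B3LYP-D3(BJ)/def2-SVP on the data set's geometries. On the two carbon-carbon contacts: C9-C7 has made 57% of its change in bond order at the transition state, and C7-C5 has made 22% of its change in bond order. On the two bonds to H1: N1-H1 has made 88% of its change in bond order, and N6-H1 has made 85% of its change in bond order. For the four as a group, the four forming and breaking bonds have made 63% of their change in bond order on average. The calculation also gives a synchronicity of 0.75 at the transition state.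

Next the energies, and their convention: what follows is electronic energy at B3LYP-D3/TZVP in the gas phase wherever nothing else is named, with each barrier counted from the reactant as the data set optimised it on its own. The saddle point and the energies, at B3LYP-D3/TZVP, come from the RGD1 data set, which assigned the saddle point to this reaction with a trained classifier and reports no path followed from it at a DFT level; ours, on the data set's geometries, are the bond orders and charges, at B3LYP-D3(BJ)/def2-SVP. The calculation gives a barrier in electronic energy at B3LYP-D3/TZVP in the gas phase (above the reactant as the data set optimised it on its own) that comes to 82.7 kcal/mol. For the two sides it gives a reaction energy in electronic energy at B3LYP-D3/TZVP in the gas phase (between the molecules of the two sides, each as the data set optimised it on its own) that comes to 17.8 kcal/mol. The way back has a reverse barrier of 64.9 kcal/mol in electronic energy at B3LYP-D3/TZVP in the gas phase (above the product as the data set optimised it on its own).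

The verdicts, item by item. On the barrier: the blind forecast of 75.0 kcal/mol for the barrier in electronic energy at B3LYP-D3/TZVP in the gas phase (above the reactant as the data set optimised it on its own) was 7.7 kcal/mol too low. On the breaking carbon-carbon contact: the blind forecast of 2.20 Å for C9-C7 at the transition state was 0.01 Å too long, which counts as a hit. On the forming carbon-carbon contact: the forecast of 2.15 Å for C7-C5 was 0.33 Å too short. On the place of the saddle point: the blind forecast that the transition state would be central does not hold: the saddle point is late.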